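Fork first. All four paths start from the same two molecules, the diene `CC[C:9]([CH:1]=[CH2:6])=[CH2:8]` and the alkene `C/[CH:4]=[CH:3]/[N+](=O)[O-]`. In the diene the ethyl group stands on C9, and the two diene ends are C6 and C8. In the alkene C3 carries the nitro group and C4 carries the methyl group. Every path makes two new bonds and closes a six-membered ring, and two things tell the paths apart.

The first is which diene end meets which alkene carbon. On the para paths C6-C3 and C8-C4 form, as in `CC[C:9]([CH:1]=[CH2:6])=[CH2:8].C/[CH:4]=[CH:3]/[N+](=O)[O-]>>CC[C:9]1=[CH:1][CH2:6][C@@H:3]([N+](=O)[O-])[C@H:4](C)[CH2:8]1`. On the meta paths C6-C4 and C8-C3 form, as in `CC[C:9]([CH:1]=[CH2:6])=[CH2:8].C/[CH:4]=[CH:3]/[N+](=O)[O-]>>CC[C:9]1=[CH:1][CH2:6][C@H:4](C)[C@@H:3]([N+](=O)[O-])[CH2:8]1`. The para ring runs C9, C1, C6, C3, C4, C8, with the nitro carbon across the ring from C9. The meta ring runs C9, C1, C6, C4, C3, C8, with C8 between the nitro carbon and C9. In the same step C1-C9 rises to a double bond, while C6-C1, C9-C8 and C3-C4 each drops to a single bond.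

The second is the name of the transition state, exo or endo, and each orientation comes in both. The exo and endo meta paths end in the same drawn product, `CCC1=CC[C@H](C)[C@@H]([N+](=O)[O-])C1`. The exo para path ends in `CCC1=CC[C@@H]([N+](=O)[O-])[C@H](C)C1`, the endo para path in `CCC1=CC[C@H]([N+](=O)[O-])[C@@H](C)C1`. These para products are mirror images, and the hand drawn is arbitrary, since each path gives both enantiomers of its product. In all four the reacting atoms form a ring of six atoms at the transition state.

Open questions: how far has each new bond come at each transition state, how high is each barrier, and can the four be told apart?

Conventions for these notes: the bond orders are of Wiberg's kind, in the IAO basis, at B3LYP-D3(BJ)/def2-SVP. Also, what follows is electronic energy at ωB97M-V/def2-TZVP on geometries from B3LYP-D3(BJ)/def2-SVP in the gas phase wherever nothing else is named, with each barrier counted from the separated molecules.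

Start with the para orientation in its exo form. Here C6-C3 has covered 27% of the way to its product bond order at the transition state of the exo para path, and C8-C4 has covered 43% of the way to its product bond order. This path has a barrier of 16.8 kcal/mol in electronic energy above the separated molecules at ωB97M-V/def2-TZVP//B3LYP-D3(BJ)/def2-SVP in the gas phase on the exo para path.

Next, the meta orientation in its endo form. Here C6-C4 has covered 40% of the way to its product bond order at the transition state of the endo meta path, and C8-C3 has covered 26% of the way to its product bond order. This path has a barrier of 16.9 kcal/mol in electronic energy above the separated molecules at ωB97M-V/def2-TZVP//B3LYP-D3(BJ)/def2-SVP in the gas phase on the endo meta path.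

Now the meta orientation in its exo form. Here C6-C4 has covered 40% of the way to its product bond order at the transition state of the exo meta path, and C8-C3 has covered 28% of the way to its product bond order. This path shows a barrier of 17.8 kcal/mol in electronic energy above the separated molecules at ωB97M-V/def2-TZVP//B3LYP-D3(BJ)/def2-SVP in the gas phase on the exo meta path.

Finally, the para orientation in its endo form. Here C6-C3 has covered 25% of the way to its product bond order at the transition state of the endo para path, and C8-C4 has covered 43% of the way to its product bond order. This path comes to a barrier of 16.6 kcal/mol in electronic energy above the separated molecules at ωB97M-V/def2-TZVP//B3LYP-D3(BJ)/def2-SVP in the gas phase on the endo para path.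

Now the verdict. The series spans a range of 1.2 kcal/mol between the lowest and the highest value of the barrier in electronic energy above the separated molecules at ωB97M-V/def2-TZVP//B3LYP-D3(BJ)/def2-SVP in the gas phase in the series. For the two para paths, the barrier in electronic energy above the separated molecules at ωB97M-V/def2-TZVP//B3LYP-D3(BJ)/def2-SVP in the gas phase of the endo para path and that of the exo para path lie 0.2 kcal/mol apart, which counts as about the same. At this point the endo para path and the exo para path lie too close to name a winner.

Setting neighbours side by side, the barrier in electronic energy above the separated molecules at ωB97M-V/def2-TZVP//B3LYP-D3(BJ)/def2-SVP in the gas phase on the endo meta path, 16.9 kcal/mol, and that on the exo para path, 16.8 kcal/mol, are about the same. For the two meta paths, the barrier in electronic energy above the separated molecules at ωB97M-V/def2-TZVP//B3LYP-D3(BJ)/def2-SVP in the gas phase on the exo meta path, 17.8 kcal/mol, and that on the endo meta path, 16.9 kcal/mol, are about the same.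

What about the position of the transition states? The calculation finds that the transition state is early in all four paths.

Which new bond has come further in the para pair? In the exo form, at the transition state of the exo para path, C6-C3 is less advanced than C8-C4. In the endo form, C8-C4 is further along than C6-C3 at the transition state of the endo para path.

How evenly do the two new bonds form overall? The para pair has a synchronicity of 0.77 at the transition state of the exo para path and a synchronicity of 0.74 at the transition state of the endo para path. The meta pair has a synchronicity of 0.79 at the transition state of the endo meta path and a synchronicity of 0.81 at the transition state of the exo meta path.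

One question remains: what do the four products come to, measured against the starting molecules? Here the computed values run as follows, in rising order of the reaction energy in electronic energy between the separate, relaxed molecules of the two sides at ωB97M-V/def2-TZVP//B3LYP-D3(BJ)/def2-SVP in the gas phase: the endo meta path, -50.1 kcal/mol, and the exo meta path, -50.1 kcal/mol, and the endo para path, -49.9 kcal/mol, and the exo para path, -49.9 kcal/mol, about the same.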